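`C/[N:2]=[N+:4](\C)[N-:6]C(=O)C(F)F.N#CC[C:7]#[CH:5]>>C[N:2]1[N:4](C)[N:6](C(=O)C(F)F)[C:7](CC#N)=[CH:5]1`

`C/[N:2]=[N+:4](\C)[N-:6]C(=O)C(F)F.C[C:7]#[CH:5]>>C[N:2]1[N:4](C)[N:6](C(=O)C(F)F)[C:7](C)=[CH:5]1`

One class holds both reactions shown: taken from left to right as drawn, either one is a 1,3-dipolar cycloaddition of an azimine to an alkyne.

Both members have the same azimine on the left-hand side: a chain of three nitrogens, N2, N4 and N6. N2 is doubly bonded to N4, and each of these two nitrogens carries a methyl group. N4 has the formal plus charge. N6 has the formal minus charge and carries the difluoroacetyl group. Beside the azimine stands a terminal alkyne, with C5 as the end carbon bearing one hydrogen and C7 as the inner carbon.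

On the right-hand side of each reaction stands a single molecule with a ring of five atoms: N2, N4, N6, C7 and C5. Two bonds form, N2-C5 and N6-C7. N2-N4 drops to a single bond, and C5-C7 drops from a triple to a double bond. The formal charges on N4 and N6 are gone.

The one group that changes sits directly on C7, an atom whose bonds change. On the left-hand side it is attached to an alkyne carbon; on the right-hand side, to a ring carbon bonded to N6 and C5. The cyanomethyl member has a cyanomethyl group there, and the methyl member has a methyl group. In the cyanomethyl group, a methylene is attached to C7, and the cyano group stands on that methylene, one atom away from C7.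

The four numbers rest on the structures optimised at B3LYP-D3(BJ)/def2-SVP; the reaction energies compared are electronic ones, for the gas phase; for both members the reaction energy is taken between the separate, relaxed molecules of the two sides, right-hand side less left-hand side; reaction energies are ranked with their signs, the more negative being the lower, and not ranked at 1.0 kcal/mol or less apart.

At B3LYP-D3(BJ)/def2-SVP the cyanomethyl member shows a reaction energy of -69.4 kcal/mol, the methyl member one of -65.4 kcal/mol: the cyanomethyl member is lower in reaction energy by 4.0 kcal/mol.

The cyanomethyl member's reaction energy at B3LYP-D3(BJ)/def2-TZVP amounts to -57.8 kcal/mol, the methyl member's to -53.9 kcal/mol; the difference comes to 3.9 kcal/mol, and the lower value belongs to the cyanomethyl member.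

The difference, the methyl member's reaction energy less the cyanomethyl member's, is what a formal exchange would cost or give: the methyl member's reaction forwards together with the cyanomethyl member's backwards.

From B3LYP-D3(BJ)/def2-SVP to B3LYP-D3(BJ)/def2-TZVP, +11.6 kcal/mol is the shift of the cyanomethyl member's reaction energy and +11.5 kcal/mol that of the methyl member's: the difference goes from +4.0 kcal/mol to +3.9 kcal/mol, a change of 0.1 kcal/mol.

For 590 counted pairs from 390 reactions of the class, the median sizes are 9.5 kcal/mol for the shift of a reaction energy and 1.1 kcal/mol for the change of a difference; in eight pairs out of ten the change stays at 1.8 kcal/mol or less; a lower member can be named at B3LYP-D3(BJ)/def2-SVP in 463 pairs: at B3LYP-D3(BJ)/def2-TZVP the same member is lower in 425, the other in none, and the call is too close in 38; this pair was itself counted for the class.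

On a further pair from this class, no correction is applied: the difference at B3LYP-D3(BJ)/def2-SVP is taken over at B3LYP-D3(BJ)/def2-TZVP, and eight times out of ten that misses by 1.8 kcal/mol or less; in 425 of the 463 ranked pairs the lower member stays the same; a difference changes by 1.1 kcal/mol in the median, a reaction energy on its own shifts by 9.5 kcal/mol: at least twice as much; the counts compare one setting with the other and give no verdict on either level.

Held against that rule, this pair's difference changes by 0.1 kcal/mol, within the rule's 1.8 kcal/mol; and the cyanomethyl member keeps the lower reaction energy from B3LYP-D3(BJ)/def2-SVP to B3LYP-D3(BJ)/def2-TZVP.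

How often such an estimate holds was counted on some computed cases of the class; for further cases it may hold less often.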